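Student: I have a pyridine compound with two alkene units linked through an ether chain. What happens when it closes on itself, and how high is the climb?

Tutor: Let us begin with the drawing, `c1cc([C:3](/[CH:8]=[CH:9]/COC[CH:2]=[CH2:7])=[CH2:6])ccn1>>c1cc([C:3]2=[CH:8][C@@H:9]3COC[C@H:2]3[CH2:7][CH2:6]2)ccn1`. A pyridine ring sits on C3. C3 carries a double bond to the methylene end C6 and a single bond to C8. C8 is double-bonded to C9. A carbon, an oxygen and a carbon link C9 to C2, and C2 is double-bonded to the methylene end C7.

Two bonds form, C9-C2 and C6-C7. C8-C3 rises to a double bond. C9-C8, C3-C6 and C2-C7 each drop to a single bond. The drawn product holds a six-membered ring fused to a five-membered ring that contains the oxygen.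

The step drawn here, read from left to right, is an intramolecular Diels-Alder reaction.

Here is what a forecaster reasoned from the structures alone. The forecaster reasoned that the alkene at C2 and C7 was unactivated and that the pyridine ring gave only weak help, so it expected a barrier in the upper range for ring closures of this kind. The forecaster expected C6-C7 to change before C9-C2. It reasoned that C6 and C7 were both free methylene ends, while it judged C9 and C2 to be substituted carbons tied to the chain. The forecaster thought both bonds would still belong to one saddle point, so the path should run in one stage. The forecaster expected the transition state to sit at a central place on the path.

Now we can turn to the calculation and follow the path from the reactant end. For the energies ahead, barriers are counted from the minimum at the reactant end of the path; unless something else is named they are given in electronic energy, in the gas phase, at B3LYP-D3(BJ)/def2-SVP. For the bonds, the bond orders are of Wiberg's kind, in the IAO basis.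

Look at C9-C2 and C6-C7 on the path. 1% into the stretch of the path in which the bonds change, the electronic energy at B3LYP-D3(BJ)/def2-SVP in the gas phase stands at 10.1 kcal/mol above the minimum at the reactant end of the path; C9-C2 is 2.65 Å long (bond order 0.05), C6-C7 is 2.83 Å long (0.05).

Where does the transition state lie? The transition state comes at 45% of the stretch of the path in which the bonds change. The blind forecast that the transition state would be central does not hold: judged by how far the bond changes have come, the transition state is early.

The climb to that saddle point comes out as a barrier of 18.5 kcal/mol in electronic energy above the minimum at the reactant end of the path at B3LYP-D3(BJ)/def2-SVP in the gas phase. Beside it stands a barrier of 23.4 kcal/mol in electronic energy above the minimum at the reactant end of the path at ωB97M-V/def2-TZVP//B3LYP-D3(BJ)/def2-SVP in the gas phase. On the height of the climb, the blind forecast of 25.0 kcal/mol for the barrier in electronic energy above the minimum at the reactant end of the path at B3LYP-D3(BJ)/def2-SVP in the gas phase lies 6.5 kcal/mol over the calculated value.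

Do C6-C7 and C9-C2 change one after the other? The blind forecast that C6-C7 would change before C9-C2 along the path does not hold: along the path C6-C7 and C9-C2 change together. C6-C7 reaches half of its change at 54% of the stretch of the path in which the bonds change, and C9-C2 reaches half of its change at 57% of that stretch. At the saddle point, at the transition state, C6-C7 and C9-C2 are about equally far along. The blind forecast that the path would run in one stage holds: along the path the bonds change in one stage.

Look again at C9-C2 and C6-C7. 49% into the stretch of the path in which the bonds change, the electronic energy at B3LYP-D3(BJ)/def2-SVP in the gas phase stands at 18.3 kcal/mol above the minimum at the reactant end of the path; C9-C2 is 2.19 Å long (bond order 0.36), C6-C7 is 2.24 Å long (0.42).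

The point at 49% of that stretch is not the path's end: its energy stands 55.5 kcal/mol above the minimum at the product end of the path. The step has a -37.2 kcal/mol reaction energy in electronic energy between the minima at the two ends of the path at B3LYP-D3(BJ)/def2-SVP in the gas phase.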